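How high a barrier stands between this nitrile imine and the azine it turns into? The step as drawn is `C[C:9]#[N+:5][N-:4]/[C:8](C)=[C:6](/C1OCCO1)[CH3:7]>>C/[CH:9]=[N:5]/[N:4]=[C:8](/C)[C:6](C1OCCO1)=[CH2:7]`. As drawn, from left to right, this step is a [1,6] shift of hydrogen from a methyl group, cis to the dipole on the far carbon of the vinyl group, to the nitrile carbon of an N-vinyl nitrile imine, giving an azine. This shift is one of two rival steps of this nitrile imine, and this calculation does not show it to beat the other, ring closure to a 4H-pyrazole.

Read the drawing from the left. C9 carries a methyl group and is triply bonded to N5, which bears the formal plus charge. N4 bears the formal minus charge and is joined to C8. C8 carries a methyl group of its own and is double bonded to C6. C6 holds two further groups: the methyl carbon C7, which gives up H7, and a cyclic acetal. That acetal is a five-membered ring holding two oxygen atoms, and no bond in it is on the list of changes.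

For the bookkeeping, one bond forms, H7-C9, and one breaks, H7-C7. The chain between them has to reorganise as well. C7-C6 rises to a double bond, C8-N4 rises to a double bond, and C6-C8 drops to a single bond. N5-C9 is drawn triple on the left and double on the right.

So what does the hydrogen look like in mid-flight? Is it nearer to the carbon it leaves or to the one it is going to? For the two ends of its trip, the calculation has H7-C7 at 1.10 Å at the reactant end of the path and H7-C9 at 1.11 Å at the product end of the path. The saddle point, with a single imaginary frequency of 1210i cm-1, has H7-C9 at 1.38 Å and H7-C7 at 1.33 Å at the transition state.

How far has each bond come by then? Here, by bond order is meant the Wiberg bond order in the IAO basis, by charge the IAO charge, at B3LYP-D3(BJ)/def2-SVP. In the optimised structure, H7-C9 has made 45% of its change in bond order at the transition state, and H7-C7 has made 47% of its change in bond order. H7-C7 and H7-C9 are about equally far along at the transition state. What about the chain in between? At that same point it has C7-C6 with a bond order of 1.28 at the transition state, C8-N4 with a bond order of 1.32 and C6-C8 with a bond order of 1.44. Where does that put the saddle point on the road from nitrile imine to azine? The saddle point is central, and the path has a single stage.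

Does H7 change its charge on the way across? The calculation sets 0.13 e on H7 at the reactant end of the path beside 0.12 e on H7 at the transition state.

Now to the cost, the number a synthetic chemist wants. From here on, energies are given in electronic energy at ωB97M-V/def2-TZVP//B3LYP-D3(BJ)/def2-SVP in the gas phase and a barrier is counted from the minimum at the reactant end of the path, unless something else is named. The calculation's figure for the climb is a barrier that comes to 22.8 kcal/mol above the minimum at the reactant end of the path, in electronic energy at ωB97M-V/def2-TZVP//B3LYP-D3(BJ)/def2-SVP in the gas phase. For where the step ends, it has a reaction energy of -28.7 kcal/mol between the minima at the two ends of the path, in electronic energy at ωB97M-V/def2-TZVP//B3LYP-D3(BJ)/def2-SVP in the gas phase.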